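`C[C:6]1=[CH:1][C@@H:8](c2ccncc2)[O:9]1>>C[C:6](/[CH:1]=[CH:8]/c1ccncc1)=[O:9]`

`C[C:6]1=[CH:1][C@H:8](Br)[O:9]1>>C[C:6](/[CH:1]=[CH:8]/Br)=[O:9]`

Taken from left to right as drawn, each of the two reactions is a four-electron ring opening of a 2H-oxete.

Both reactions begin from a four-membered ring built from the same four atoms: C6, C1, C8 and O9, with a double bond between C6 and C1 and with O9 bridging C6 and C8. On the left-hand side, the 4-pyridyl member and the bromo member each stand as this ring, with a methyl group on C6 and a hydrogen beside the varied group on C8. On the right-hand side, each stands as an open chain running from C6 through C1 to C8, with O9 held by C6 alone. The O9-C8 bond breaks, and the ring is gone. O9-C6 rises to a double bond, C1-C8 rises to a double bond, and C6-C1 drops to a single bond. One group separates the two members, and it stands on C8: the 4-pyridyl group in the 4-pyridyl member, a bromine atom in the bromo member. C8 is an atom whose bonds change, so the group sits directly on a reacting atom on both sides of each reaction. On the right-hand side, C8 is the far end of the chain.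

Reaction energies are ranked with their signs, the more negative being the lower, and not ranked at 1.0 kcal/mol or less apart; only the level changes; the reaction energies stay electronic and in the gas phase; either member's reaction energy is a difference between the reactant and the product, each at its lowest located minimum: right-hand side less left-hand side; the same structures, those optimised at B3LYP-D3(BJ)/def2-SVP, are used at both levels.

The 4-pyridyl member's reaction energy at M06-2X/def2-TZVP amounts to -26.2 kcal/mol, the bromo member's to -23.3 kcal/mol: the 4-pyridyl member is lower in reaction energy by 2.9 kcal/mol.

The reaction energies at ωB97M-V/def2-TZVP are -25.9 kcal/mol (the 4-pyridyl member) and -23.3 kcal/mol (the bromo member), so that the 4-pyridyl member lies 2.6 kcal/mol lower.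

The difference, the bromo member's reaction energy less the 4-pyridyl member's, is what a formal exchange would cost or give: the bromo member's reaction forwards together with the 4-pyridyl member's backwards.

As the level changes, the 4-pyridyl member's reaction energy shifts by +0.3 kcal/mol, the bromo member's by 0.0 kcal/mol; with its sign, the difference is +2.9 kcal/mol before and +2.6 kcal/mol after the change, 0.3 kcal/mol apart.

Within the class (367 counted pairs from 263 reactions), 0.4 kcal/mol is the median size of a difference's change, 0.3 kcal/mol that of a reaction energy's shift; in eight pairs out of ten the change is 0.8 kcal/mol or less; a lower member is named at M06-2X/def2-TZVP in 295 pairs; at ωB97M-V/def2-TZVP that member stays lower in 279, gives way in none, and the call is too close in 16; the pairs counted for the class include this pair.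

Looking ahead to the next pair of this class, take the difference at ωB97M-V/def2-TZVP to be its value at M06-2X/def2-TZVP: within 0.8 kcal/mol of that value eight times out of ten; the lower member stays the lower in 279 of 295 pairs that can be ranked; in this class one reaction energy alone shifts no more than a difference changes: 0.3 kcal/mol against 0.4 kcal/mol in the median; agreement between the two settings is counted; the accuracy of either level is a separate matter.

Carried over unchanged, this pair's difference would be off by 0.3 kcal/mol, within the 0.8 kcal/mol allowed; the ranking is the same both times: the 4-pyridyl member lies lower at M06-2X/def2-TZVP and at ωB97M-V/def2-TZVP.

How often such an estimate holds was counted on some computed cases of the class; for further cases it may hold less often.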